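Question: which bonds do the four rival paths from the diene `C=CC(=C)Br` and the imine `C/N=C/c1cccc([N+](=O)[O-])c1` make, and how do their barriers and transition states compare?

Start with the drawn structures, labelled as `Br[C:6]([CH:4]=[CH2:8])=[CH2:2]` and `C/[N:9]=[CH:5]/c1cccc([N+](=O)[O-])c1`. The diene carries its bromine on the internal carbon C6. C6 is bonded to the terminal methylene C2 and to C4, and C4 is bonded to the other terminal methylene, C8. In the imine, a double bond joins C5 to N9. C5 carries a hydrogen and the nitrophenyl ring, and N9 carries a methyl group.

Both ends of the diene must bond to the imine, so a ring of six atoms closes in every case. The fork lies in which end meets which imine atom. The meta paths make C2-C5 and C8-N9, as drawn in `Br[C:6]([CH:4]=[CH2:8])=[CH2:2].C/[N:9]=[CH:5]/c1cccc([N+](=O)[O-])c1>>C[N:9]1[CH2:8][CH:4]=[C:6](Br)[CH2:2][C@@H:5]1c1cccc([N+](=O)[O-])c1`. The para paths make C8-C5 and C2-N9, as drawn in `Br[C:6]([CH:4]=[CH2:8])=[CH2:2].C/[N:9]=[CH:5]/c1cccc([N+](=O)[O-])c1>>C[N:9]1[CH2:2][C:6](Br)=[CH:4][CH2:8][C@H:5]1c1cccc([N+](=O)[O-])c1`. In all four paths, C5-N9 drops to a single bond, C6-C4 rises to a double bond, and C2-C6 and C4-C8 drop to single bonds. Each of the two bond patterns comes as an exo path and as an endo path, and the two paths of a pair share one product.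

The forecaster reasoned that the nitro group made C5 electron poor. It reasoned that C5 would then seek the more nucleophilic end of the diene. The forecaster thought that the bromine lone pair would raise the density most at C2. It expected C8 to gain less. The forecaster judged that bringing the aryl-bearing C5 next to the bromine would carry a real price, smaller than this electronic advantage. The forecaster expected that the meta pair would lie below the para pair. The forecaster reasoned that no strong orbital interaction would pull the aryl ring inward. It thought that the large nitrophenyl group would pay for an endo placement. The forecaster expected that exo would cost less than endo in both pairs.

Unless the sentence names something else, read every energy as electronic energy at ωB97M-V/def2-TZVP on geometries from B3LYP-D3(BJ)/def2-SVP in the gas phase and every barrier as measured from the separated molecules. On the four barriers, the blind forecast that the barriers would rise in the order the exo meta path, the endo meta path, the exo para path and the endo para path holds as far as the calculation tells them apart: in rising order of the barrier in electronic energy above the separated molecules at ωB97M-V/def2-TZVP//B3LYP-D3(BJ)/def2-SVP in the gas phase: the exo meta path, 21.3 kcal/mol, and the exo para path, 22.0 kcal/mol, and the endo meta path, 22.1 kcal/mol, about the same; the endo para path, 25.0 kcal/mol.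

Take the two exo paths side by side: the barrier in electronic energy above the separated molecules at ωB97M-V/def2-TZVP//B3LYP-D3(BJ)/def2-SVP in the gas phase of the exo para path and that of the exo meta path lie 0.7 kcal/mol apart, which counts as about the same. The exo meta path and the exo para path lie too close to name a winner. Within the meta pair, the barrier in electronic energy above the separated molecules at ωB97M-V/def2-TZVP//B3LYP-D3(BJ)/def2-SVP in the gas phase of the endo meta path and that of the exo meta path lie 0.8 kcal/mol apart, which counts as about the same. For the endo para path, the barrier in electronic energy above the separated molecules at ωB97M-V/def2-TZVP//B3LYP-D3(BJ)/def2-SVP in the gas phase of the endo para path lies 3.7 kcal/mol above that of the exo meta path.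

Now the transition states themselves. Here by bond order is meant the Wiberg bond order in the IAO basis, at B3LYP-D3(BJ)/def2-SVP. The transition state is early in all four paths. How far has each forming bond come?

Begin with the exo meta path, whose new bonds are C2-C5 and C8-N9. C2-C5 stands at 19% of its change in bond order at the transition state of the exo meta path, and C8-N9 stands at 53% of its change in bond order. This structure has a synchronicity of 0.53 at the transition state of the exo meta path.

The endo meta path makes the same two bonds. C2-C5 stands at 16% of its change in bond order at the transition state of the endo meta path, and C8-N9 stands at 58% of its change in bond order. Its saddle point has a synchronicity of 0.44 at the transition state of the endo meta path.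

The exo para path makes C8-C5 and C2-N9. C8-C5 stands at 17% of its change in bond order at the transition state of the exo para path, and C2-N9 stands at 55% of its change in bond order. For this path the calculation gives a synchronicity of 0.48 at the transition state of the exo para path.

The endo para path makes that same pair of bonds. C8-C5 stands at 24% of its change in bond order at the transition state of the endo para path, and C2-N9 stands at 55% of its change in bond order. Here the computed structure has a synchronicity of 0.61 at the transition state of the endo para path.

A second set of barriers comes from the geometry calculations themselves. The exo meta path has a 14.4 kcal/mol barrier in electronic energy above the separated molecules at B3LYP-D3(BJ)/def2-SVP in the gas phase on the exo meta path. The endo meta path shows a 14.1 kcal/mol barrier in electronic energy above the separated molecules at B3LYP-D3(BJ)/def2-SVP in the gas phase on the endo meta path. The exo para path comes to a 14.4 kcal/mol barrier in electronic energy above the separated molecules at B3LYP-D3(BJ)/def2-SVP in the gas phase on the exo para path. The endo para path has a 17.9 kcal/mol barrier in electronic energy above the separated molecules at B3LYP-D3(BJ)/def2-SVP in the gas phase on the endo para path.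

What remains is the energy of the two products relative to the starting molecules. Set out for all four paths, in rising order of the reaction energy in electronic energy between the separate, relaxed molecules of the two sides at ωB97M-V/def2-TZVP//B3LYP-D3(BJ)/def2-SVP in the gas phase: the endo meta path, -33.6 kcal/mol, and the exo meta path, -33.6 kcal/mol, about the same; the endo para path, -32.4 kcal/mol, and the exo para path, -32.4 kcal/mol, about the same.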